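`N#C[C:2]1=[CH:1][C@H:3]2[CH:9]=[CH:4][C@:8]1(c1ccccc1)[CH2:5][CH2:7]2`

Look first at the two bridgehead carbons. C8 carries a phenyl group, and its ring neighbour C2 carries a cyano group. The other bridgehead, C3, carries only a hydrogen, and C5 and C7 are plain methylene carbons joining the two bridgeheads. The step as drawn is `N#C[C:2]1=[CH:1][C@H:3]2[CH:9]=[CH:4][C@:8]1(c1ccccc1)[CH2:5][CH2:7]2>>N#C[c:2]1[c:8](-c2ccccc2)[cH:4][cH:9][cH:3][cH:1]1.[CH2:7]=[CH2:5]`. Two bonds break, C8-C5 and C3-C7, and C5-C7 rises to a double bond as ethylene leaves. The six-membered ring left behind, made of C1, C2, C3, C4, C8 and C9, ends as a benzene ring with the cyano group and the phenyl group on neighbouring carbons. As drawn, from left to right, this step is a retro-Diels-Alder loss of an alkene from a bicyclooctadiene to an arene.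

Before any calculation, one would expect the new benzene ring to pull this step along. The forecaster reasoned that the barrier should sit below that of an alkene loss with no such ring to gain. It expected the phenyl group on C8 to lower the barrier somewhat. The forecaster argued that a bare ethylene should keep the climb from disappearing. The forecaster expected a strongly exothermic step. It reasoned that two strong single bonds would be traded for a new double bond and the stabilisation of the benzene ring.

The setting, unless another is named: electronic energy, ωB97M-V/def2-TZVP//B3LYP-D3(BJ)/def2-SVP, the gas phase, with a barrier measured from the reactant at its lowest located minimum. Here the calculation finds a barrier of 34.6 kcal/mol at ωB97M-V/def2-TZVP//B3LYP-D3(BJ)/def2-SVP in the gas phase, in electronic energy, above the reactant at its lowest located minimum. The blind forecast of 30.0 kcal/mol for the barrier in electronic energy above the reactant at its lowest located minimum at ωB97M-V/def2-TZVP//B3LYP-D3(BJ)/def2-SVP in the gas phase turned out 4.6 kcal/mol too low.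

Zero-point energy comes next, with a barrier of 32.1 kcal/mol at ωB97M-V/def2-TZVP//B3LYP-D3(BJ)/def2-SVP in the gas phase, in electronic energy with zero-point energy, above the reactant at its lowest located minimum. For the method that made the geometries, going from electronic energy to electronic energy with zero-point energy at B3LYP-D3(BJ)/def2-SVP in the gas phase lowers the barrier, counted from the reactant at its lowest located minimum, by 2.5 kcal/mol. Enthalpy brings a barrier of 32.4 kcal/mol at ωB97M-V/def2-TZVP//B3LYP-D3(BJ)/def2-SVP in the gas phase, in enthalpy, above the reactant at its lowest located minimum. Again for the geometry method, going from electronic energy to enthalpy at B3LYP-D3(BJ)/def2-SVP in the gas phase lowers the barrier, counted from the reactant at its lowest located minimum, by 2.2 kcal/mol. Free energy is next, with a barrier of 31.8 kcal/mol at ωB97M-V/def2-TZVP//B3LYP-D3(BJ)/def2-SVP in the gas phase, in free energy (harmonic, 1 atm), above the reactant at its lowest located minimum. Moving the standard state gives a barrier of 31.8 kcal/mol at ωB97M-V/def2-TZVP//B3LYP-D3(BJ)/def2-SVP in the gas phase, in free energy (harmonic, 1 M), above the reactant at its lowest located minimum. On the geometry method once more, going from electronic energy to free energy (harmonic, 1 atm) at B3LYP-D3(BJ)/def2-SVP in the gas phase lowers the barrier, counted from the reactant at its lowest located minimum, by 2.8 kcal/mol.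

The treatment of low modes after Grimme gives each vibration an entropy between that of a harmonic oscillator and that of a free rotor, closer to the rotor the softer the vibration, while zero-point energy and enthalpy stay harmonic. With that treatment the step has a barrier of 31.8 kcal/mol at ωB97M-V/def2-TZVP//B3LYP-D3(BJ)/def2-SVP in the gas phase, in free energy (low modes after Grimme, 1 atm), above the reactant at its lowest located minimum. Its counterpart in the other standard state is a barrier of 31.8 kcal/mol at ωB97M-V/def2-TZVP//B3LYP-D3(BJ)/def2-SVP in the gas phase, in free energy (low modes after Grimme, 1 M), above the reactant at its lowest located minimum.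

The count has a second starting point, and there the step shows a barrier of 34.6 kcal/mol at ωB97M-V/def2-TZVP//B3LYP-D3(BJ)/def2-SVP in the gas phase, in electronic energy, above the minimum at the reactant end of the path.

Where does the step lead? The path closes with a reaction energy of -2.5 kcal/mol at ωB97M-V/def2-TZVP//B3LYP-D3(BJ)/def2-SVP in the gas phase, in electronic energy, between the minima at the two ends of the path. The geometry method has a reaction energy of -7.9 kcal/mol at B3LYP-D3(BJ)/def2-SVP in the gas phase, in electronic energy, between the minima at the two ends of the path. The separated molecules give a reaction energy of 0.5 kcal/mol at ωB97M-V/def2-TZVP//B3LYP-D3(BJ)/def2-SVP in the gas phase, in electronic energy, between the separate, relaxed molecules of the two sides. The blind forecast of -38.0 kcal/mol for the reaction energy in electronic energy between the separate, relaxed molecules of the two sides at ωB97M-V/def2-TZVP//B3LYP-D3(BJ)/def2-SVP in the gas phase turned out 38.5 kcal/mol too low.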